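Put yourself at the reactant end of the path and read the structure as it is drawn: `[N-:6]=[N+:7]=[N:5][c:3]1ccc(C2CC2)c[n:4]1`. What do you have in front of you? The drawing shows a pyridine ring, six-membered, with one nitrogen in it. That ring nitrogen is N4, and its neighbour C3 carries a chain of three nitrogens. Walk along the chain: N5 is bonded to C3, N7 stands in the middle with a formal plus charge, and N6 sits at the free end with a formal minus charge. A cyclopropyl group hangs on another ring carbon and carries no label, so leave it aside for now.

Now here is the whole step, with the reacting atoms labelled: `c1c[c:3]([N:5]=[N+:7]=[N-:6])[n:4]cc1C1CC1>>c1c[c:3]2[n:5][n:7][n:6][n:4]2cc1C1CC1`. As drawn, from left to right, this step is an azide-tetrazole ring closure. What is new on the right of the arrow? The drawing there has a five-membered ring fused to the six-membered one. Go round it and you meet C3, N5, N7, N6 and N4. N6 has found a partner at the far end of the chain: N4-N6 forms, and this is the one new bond in the step. Nothing leaves and nothing comes in, since every atom on the left reappears on the right. Alongside that new bond, the calculation counts C3-N5 and N7-N6 among the bonds that change.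

So what is open? Where on the path does the transition state lie? How high is it? How long is N4-N6 at the places where you stop? And in how many stages do the bonds change?

You need two conventions for the answers. The level is B3LYP-D3(BJ)/def2-SVP in the gas phase and the energies are given in electronic energy, unless something else is named; a barrier is counted from the minimum at the reactant end of the path. For the bonds, the bond orders are of Wiberg's kind, in the IAO basis.

Stop on the climb now, and look at the gap between N4 and N6. 25% into the stretch of the path in which the bonds change, the electronic energy at B3LYP-D3(BJ)/def2-SVP in the gas phase stands at 18.8 kcal/mol above the minimum at the reactant end of the path; N4-N6 is 2.21 Å long (bond order 0.23).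

Go on to the top of the path. Where exactly is it? The transition state lies at 48% of the stretch of the path in which the bonds change. Judged by how far the bond changes have come, the transition state is early. What do you see between the two nitrogens at that place? 48% into the stretch of the path in which the bonds change, the electronic energy at B3LYP-D3(BJ)/def2-SVP in the gas phase stands at 20.7 kcal/mol above the minimum at the reactant end of the path; N4-N6 is 1.98 Å long (bond order 0.45). And how high is this saddle point? The climb comes out as a 20.7 kcal/mol barrier in electronic energy above the minimum at the reactant end of the path at B3LYP-D3(BJ)/def2-SVP in the gas phase. Beside it stands a 20.2 kcal/mol barrier in electronic energy above the minimum at the reactant end of the path at ωB97M-V/def2-TZVP//B3LYP-D3(BJ)/def2-SVP in the gas phase.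

What about the stages, then? Along the path the bonds change in one stage. Where on the path does the new bond reach the middle of its change? N4-N6 is half changed at 60% of the stretch of the path in which the bonds change.

Walk on past the top with your eye on the same pair of atoms, and make one last stop. 96% into the stretch of the path in which the bonds change, the electronic energy at B3LYP-D3(BJ)/def2-SVP in the gas phase stands at 6.3 kcal/mol above the minimum at the reactant end of the path; N4-N6 is 1.45 Å long (bond order 1.09). At 96% of that stretch the path is not yet at its end: the energy there lies 5.0 kcal/mol above the minimum at the product end of the path. The whole step has a reaction energy of 1.3 kcal/mol in electronic energy between the minima at the two ends of the path at B3LYP-D3(BJ)/def2-SVP in the gas phase. With the geometries unchanged, a better level, ωB97M-V/def2-TZVP, gives this step a reaction energy of -4.6 kcal/mol. In electronic energy the step is therefore downhill, not uphill.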